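Let us put on the board what the forecaster could see: the two drawn structures, the list of bonds that change, and the question. It saw no geometry of the saddle point and no energy. The reactant is `N=[C:2]=[CH:7][C:3](N)(O)[CH2:9]O` and the product is `[H]/N=[C:2](\[CH:7]=[C:3](/N)O)[CH2:9]O`.

We read the drawings ourselves. In the reactant C9, the carbon of the hydroxymethyl group, is bonded to C3, and C3 also bears an amino group and a hydroxyl group. C3 is bonded to C7, and C7 is doubly bonded to C2, which is doubly bonded to nitrogen in turn. In the product C9 sits on C2. So C9-C3 breaks and C9-C2 forms. Between the two drawings C2-C7 drops to a single bond and C3-C7 rises to a double bond. The reacting atoms C2, C7, C3 and C9 form a ring of four atoms at the transition state.

Now the forecaster's reasoning. The forecaster reasoned that a migrating carbon bound to two termini at once in a four-membered ring should be costly. It reasoned that the amino and hydroxyl groups on C3 would stabilise positive character there, so that C9 would behave like a nucleophilic carbon. The forecaster pictured C2 as the electrophilic site that would take up C9, with the nitrogen expected to accept the electron density. This pairing should bring the barrier down, the forecaster argued, but the small ring and the breaking of a whole carbon-carbon single bond would keep a cost in place. The forecaster pictured C9 as a bridge bonded about equally to both termini, so the transition state should be central. It expected the forming bond to be the shorter of the two, since the forecaster thought that C3 would let go readily.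

We turn to the geometry of the saddle point, where the calculation gives 2.29 Å for C9-C3 and 2.07 Å for C9-C2 at the transition state. For the electronic picture we need a convention: by bond order is meant the Wiberg bond order in the IAO basis, by charge the IAO charge, at B3LYP-D3(BJ)/def2-SVP on the data set's geometries. At the saddle point the calculation gives a bond order of 0.27 for C9-C3 at the transition state and a bond order of 0.43 for C9-C2. These bonds are less equal than the forecaster pictured, with C9-C2 the stronger. On how far each has come: C9-C3 has made 72% of its change in bond order, and C9-C2 has made 44% of its change in bond order. On their average: the two forming and breaking bonds have made 58% of their change in bond order on average. The two bonds of the frame show a bond order of 1.58 for C2-C7 and a bond order of 1.06 for C3-C7. The charges at the three carbons of interest are C9 with a charge of -0.19 e, C2 with a charge of 0.20 e and C3 with a charge of 0.41 e.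

Next we ask how high the saddle point stands, and for that we fix the convention: the level is B3LYP-D3/TZVP in the gas phase and the energies are given in electronic energy, unless something else is named; a barrier is counted from the reactant as the data set optimised it on its own. The energies are the RGD1 data set's own, at B3LYP-D3/TZVP; the set assigned the saddle point to this reaction with a trained classifier and reports no path followed from it at a DFT level; bond orders and charges are ours, at B3LYP-D3(BJ)/def2-SVP on the data set's geometries. The data set lists this step in the opposite direction: the side told here as the reactant is the one that it lists as the product, and the barrier told here is counted from the data set's own energies of the saddle point and of that side. For the climb the calculation gives a barrier in electronic energy at B3LYP-D3/TZVP in the gas phase (above the reactant as the data set optimised it on its own) that comes to 64.8 kcal/mol. Between the two sides the calculation gives a reaction energy of -21.9 kcal/mol in electronic energy at B3LYP-D3/TZVP in the gas phase (between the molecules of the two sides, each as the data set optimised it on its own). For the way back the calculation gives an 86.7 kcal/mol reverse barrier in electronic energy at B3LYP-D3/TZVP in the gas phase (above the product as the data set optimised it on its own).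

Then we go through the items one by one. On the barrier: the blind forecast of 44.0 kcal/mol for the barrier in electronic energy at B3LYP-D3/TZVP in the gas phase (above the reactant as the data set optimised it on its own) was 20.8 kcal/mol too low. On the position of the saddle point: the blind forecast that the transition state would be central holds: the saddle point is central. On the breaking bond: the blind forecast of 2.12 Å for C9-C3 at the transition state was 0.17 Å too short. On the forming bond: the forecast of 2.05 Å for C9-C2 was 0.02 Å too short, which counts as a hit.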